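`CC(=O)[C:3]#[N+:4][N-:2]C.N#C/[CH:7]=[CH:9]\C#N`

Two bonds have to be made, C3-C7 and N2-C9, and no bond drawn in the starting materials is broken outright. That is all the structures promise, and a sceptic wants to know what else has to be known.

The partners are `CC(=O)[C:3]#[N+:4][N-:2]C` and `N#C/[CH:7]=[CH:9]\C#N`. In the former, N2 carries a formal negative charge and a methyl group, N4 carries a formal positive charge, and C3 is tied to N4 by a triple bond and bears the acetyl group. In the latter, C7 and C9 are the two ends of a double bond, each holding one hydrogen and one cyano group. The product is `CC(=O)[C:3]1=[N:4][N:2](C)[C@@H:9](C#N)[C@H:7]1C#N`. Its ring has five members: C3, N4, N2, C9 and C7. As drawn, C3-N4 drops to a double bond and C7-C9 drops to a single bond. The formal charges are gone.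

What remains open cannot be read off the drawings. Where along the path does the energy reach its top? How high is that top? How long are the two new bonds there? Do they close side by side, or one after the other?

To answer any of this, conventions are needed. For the energies, the level is B3LYP-D3(BJ)/def2-SVP in the gas phase and the energies are given in electronic energy, unless something else is named; a barrier is counted from the complex of the two partners. For the measure of bonding, the bond orders are of Wiberg's kind, in the IAO basis.

The place to look is the top of the path, where the reacting atoms form a ring of five atoms. What matters there is the distance between C3 and C7, the distance between N2 and C9, and the bonding across each gap. The calculation finds that at 35% of the stretch of the path in which the bonds change the electronic energy at B3LYP-D3(BJ)/def2-SVP in the gas phase is 7.7 kcal/mol above the complex of the two partners, with C3-C7 at 2.19 Å (bond order 0.28), N2-C9 at 2.49 Å (0.18).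

Is that point really the saddle point? Yes: the transition state lies at 35% of the stretch of the path in which the bonds change. Counted as a barrier, the climb comes out as a barrier of 7.7 kcal/mol in electronic energy above the complex of the two partners at B3LYP-D3(BJ)/def2-SVP in the gas phase. One functional alone is thin ground for a sceptic. A second treatment on the same geometry yields a barrier of 9.7 kcal/mol in electronic energy above the complex of the two partners at ωB97M-V/def2-TZVP//B3LYP-D3(BJ)/def2-SVP in the gas phase.

Next comes the product end. What has to be checked there is whether both contacts have become bonds of the ring, and where the energy stands once they have. Close to the end of the stretch, at 99% of the stretch of the path in which the bonds change the electronic energy at B3LYP-D3(BJ)/def2-SVP in the gas phase is 32.7 kcal/mol below the complex of the two partners, with C3-C7 at 1.54 Å (bond order 0.93), N2-C9 at 1.64 Å (0.86).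

One question is still unanswered, that of the sequence in which the ring's two new links are made. Lengths at single points are not the proper judge of it. The whole course of the bond orders is, and that analysis has its own result: along the path N2-C9 lags behind C3-C7.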